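The bonds to be made and broken come straight from the drawing: in `FC(F)(F)[C:5]#[N+:4][O-:8].CC(=O)[C:2]#[CH:6]>>CC(=O)[c:2]1[c:5](C(F)(F)F)[n:4][o:8][cH:6]1`, C5-C2 and O8-C6 form and no bond breaks. The step drawn here, read from left to right, is a 1,3-dipolar cycloaddition of a nitrile oxide to an alkyne. C5 carries the trifluoromethyl group, C2 the acetyl group and C6 its hydrogen. The product ring holds C2, C5, N4, O8 and C6, five atoms in all. At the saddle point the reacting atoms form a ring of five atoms.

What is a barrier for this step worth? Any such number belongs to a level, so the level has to be known. The saddle point and the minima on both sides were optimised at B3LYP-D3(BJ)/def2-SVP, and every further level here is a single point on those geometries. Two things remain open. How high is the barrier at the geometry's own level, and how far from that number does each other level stand? And what becomes of the reaction energy from one level to the next?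

Unless something else is named, barriers are counted from the separated molecules and given in electronic energy, in the gas phase, at B3LYP-D3(BJ)/def2-SVP. The starting figure is a barrier of 7.2 kcal/mol at B3LYP-D3(BJ)/def2-SVP in the gas phase, in electronic energy, above the separated molecules. For the whole step, the calculation arrives at a reaction energy of -89.7 kcal/mol at B3LYP-D3(BJ)/def2-SVP in the gas phase, in electronic energy, between the separate, relaxed molecules of the two sides.

Two of the further levels use one functional with two basis sets, and they come next. On the same geometries the first of them yields a barrier of 11.8 kcal/mol at M06-2X/6-311+G(d,p)//B3LYP-D3(BJ)/def2-SVP in the gas phase, in electronic energy, above the separated molecules. The whole step stands at a reaction energy of -91.5 kcal/mol at M06-2X/6-311+G(d,p)//B3LYP-D3(BJ)/def2-SVP in the gas phase, in electronic energy, between the separate, relaxed molecules of the two sides. What is the shift against the geometry's own level? From B3LYP-D3(BJ)/def2-SVP to M06-2X/6-311+G(d,p)//B3LYP-D3(BJ)/def2-SVP the barrier, counted from the separated molecules, rises by 4.6 kcal/mol; both barriers are in electronic energy in the gas phase.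

Now the same functional with the other basis set. Here, on those geometries, the calculation yields a barrier of 13.8 kcal/mol at M06-2X/def2-TZVP//B3LYP-D3(BJ)/def2-SVP in the gas phase, in electronic energy, above the separated molecules. Its counterpart for the whole step is a reaction energy of -89.4 kcal/mol at M06-2X/def2-TZVP//B3LYP-D3(BJ)/def2-SVP in the gas phase, in electronic energy, between the separate, relaxed molecules of the two sides. And the shift? From B3LYP-D3(BJ)/def2-SVP to M06-2X/def2-TZVP//B3LYP-D3(BJ)/def2-SVP the barrier, counted from the separated molecules, rises by 6.6 kcal/mol; both barriers are in electronic energy in the gas phase.

One functional is left, on the basis set just used. The saddle point there comes out with a barrier of 13.8 kcal/mol at ωB97X-D/def2-TZVP//B3LYP-D3(BJ)/def2-SVP in the gas phase, in electronic energy, above the separated molecules. Across the whole step stands a reaction energy of -89.1 kcal/mol at ωB97X-D/def2-TZVP//B3LYP-D3(BJ)/def2-SVP in the gas phase, in electronic energy, between the separate, relaxed molecules of the two sides. The last question is the shift once more. From B3LYP-D3(BJ)/def2-SVP to ωB97X-D/def2-TZVP//B3LYP-D3(BJ)/def2-SVP the barrier, counted from the separated molecules, rises by 6.6 kcal/mol; both barriers are in electronic energy in the gas phase.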